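Bonds to track in `O=[C:9]=[CH:4]Cl.c1ccc(CC[CH:5]=[O:6])cc1>>O=[C:9]1[C@H:4](Cl)[C@H:5](CCc2ccccc2)[O:6]1`: C4-C5 and C9-O6 form, C4-C9 drops to a single bond, and C5-O6 drops to a single bond. The step drawn here, read from left to right, is a [2+2] cycloaddition of a ketene with a carbonyl compound to a beta-lactone. Left side, one molecule at a time. The ketene is `O=[C:9]=[CH:4]Cl`, with C9 as its central carbon and C4 as its end carbon. C4 is the substituted end: the chlorine is on it, beside one hydrogen. The carbonyl partner is `c1ccc(CC[CH:5]=[O:6])cc1`, an aldehyde, with C5 as the aldehyde carbon and O6 as its oxygen. C5 bears one hydrogen and a chain of two methylene groups ending in a phenyl ring. Right side: one molecule, `O=[C:9]1[C@H:4](Cl)[C@H:5](CCc2ccccc2)[O:6]1`, and every atom of both partners is in it. Its ring has four atoms, and it runs C9, C4, C5, O6 and closes back on C9. Each partner supplies two of those ring atoms: C9 and C4 come from the ketene, C5 and O6 from the aldehyde. O6 is now the ring oxygen of an ester unit, with C9 as its carbonyl carbon. Neither C4 nor C5 is a stereocentre on the left side. On the right side both are, C4 with the chlorine and C5 with the chain, and the drawing fixes one configuration at each. The geometries, the harmonic frequencies and the energies all come from one level, B3LYP-D3(BJ)/def2-SVP in the gas phase; a reaction energy here is the product side's energy less the reactant side's, taken between the separate, relaxed molecules of the two sides; the class is one in which two molecules become one; free energies are for ideal gases at 298.15 K, each species at 1 atm. In electronic energy the reaction energy is -38.7 kcal/mol, in free energy -20.1 kcal/mol: this step's correction comes to +18.6 kcal/mol. Two molecules end as one, so free motion has turned into vibration: the entropy term alone comes to +14.8 kcal/mol; the rest of the correction, +3.8 kcal/mol, is zero-point energy and thermal enthalpy. Class aside, over 22,021 computed steps in which two molecules become one, none larger than 28 non-hydrogen atoms, the corrections have their median at +18.1 kcal/mol; +16.1 kcal/mol to +19.7 kcal/mol holds four in five; a step of an unknown class can go by this: add 18.1 kcal/mol to its electronic reaction energy, give or take 2.0 kcal/mol. That count is mostly of cycloadditions, though, and a whole class of any kind can lie outside its margin, often at about 15 kcal/mol. In this class by itself 383 steps are counted: a median correction of +18.2 kcal/mol, with four in five from +17.1 kcal/mol to +19.0 kcal/mol; this step's own correction lies inside that range. The class's rule gives a further step's reaction energy in free energy as its electronic reaction energy plus 18.2 kcal/mol, give or take 1.1 kcal/mol, as far as that range reaches from the median; a margin here is on the correction alone, not on the reaction energy's own accuracy. This step by the coarser rule: -20.6 kcal/mol, against -20.1 kcal/mol from the calculation, a gap of 0.5 kcal/mol, inside that rule's margin of 2.0 kcal/mol. The class's rule yields -38.7 kcal/mol plus 18.2 kcal/mol, that is -20.5 kcal/mol, and leaves 0.4 kcal/mol to the computed -20.1 kcal/mol: inside the class's margin of 1.1 kcal/mol; here the class's rule comes nearer.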